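The groups at the reacting atoms can be read straight off the drawn reaction, `CC(=O)[N-:3][N+:6](C)=[CH2:4].O=[N+]([O-])[CH:9]=[CH2:8]>>CC(=O)[N:3]1[N:6](C)[CH2:4][CH2:8][C@H:9]1[N+](=O)[O-]`. As drawn, from left to right, this step is a 1,3-dipolar cycloaddition of an azomethine imine to an alkene.

The azomethine imine is `CC(=O)[N-:3][N+:6](C)=[CH2:4]`. Its negative formal charge stands on N3, and N3 carries an acetyl group, which puts a carbonyl carbon right next to the reacting nitrogen. N3 is bonded to N6, which bears the positive formal charge, a methyl group and a double bond to C4. C4 is a methylene end with two hydrogens and no other group. The alkene is nitroethene, `O=[N+]([O-])[CH:9]=[CH2:8]`. C8 is its methylene end, with two hydrogens, and C9 carries one hydrogen and the nitro group, whose nitrogen is bonded directly to C9.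

As drawn, the ends pair up in this way: C4 bonds to C8, so the two methylene ends join, and N3 bonds to C9, so the nitrogen with the acetyl group meets the carbon with the nitro group. C4-C8 forms as a new carbon-carbon bond, and N3-C9 forms as a new carbon-nitrogen bond. C4-N6 drops to a single bond, and C8-C9 drops to a single bond. The product `CC(=O)[N:3]1[N:6](C)[CH2:4][CH2:8][C@H:9]1[N+](=O)[O-]` has a new five-membered ring of N3, N6, C4, C8 and C9, with the two nitrogens as neighbours in it. The formal charges on N3 and N6 are gone. C9 now bears the nitro group, one hydrogen and N3, and it is drawn with a defined configuration.

Geometries from B3LYP-D3(BJ)/def2-SVP; on them electronic energies in the gas phase, barriers from the complex of the two partners. From the separated molecules this step's barrier at B3LYP-D3(BJ)/def2-SVP reads -3.4 kcal/mol: the minus sign means that the saddle point lies below them; they first bind to a complex 10.8 kcal/mol below them, and from that complex the barriers here are counted. One caution: in a basis of this size each partner borrows the other's basis functions once the two are close, which lowers the complex and the transition state by a few kcal/mol against the separated molecules (basis-set superposition).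

At B3LYP-D3(BJ)/def2-SVP this step's barrier is 7.4 kcal/mol, at B3LYP-D3(BJ)/def2-TZVP 9.6 kcal/mol: a move by +2.2 kcal/mol. Among the 133 steps of its class computed alike the median move is +2.3 kcal/mol; between +1.6 kcal/mol and +2.9 kcal/mol lie eight of ten: this step lies inside that span. What to allow for on a next step of this class computed alike: 0.7 kcal/mol around the barrier at B3LYP-D3(BJ)/def2-SVP with the class's median added, as in eight of ten or more of these steps. For this step the sum is 9.7 kcal/mol and the barrier at B3LYP-D3(BJ)/def2-TZVP 9.6 kcal/mol: 0.1 kcal/mol apart, within the allowance; without the median added the miss is 2.2 kcal/mol; this step is itself among the 133 steps counted.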